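Notes to self on this azide and alkyne pair. The azide is `N#CC[N:2]=[N+:8]=[N-:6]`: N2 carries a cyanomethyl group, N8 is the middle nitrogen and N6 is the bare end. The alkyne is `CC(C)C[C:5]#[CH:7]`: C5 carries an isobutyl group and C7 carries its hydrogen. A methylene carbon separates N2 from the cyano group, and another separates C5 from the branching carbon of the isobutyl group. Every atom of both molecules ends up in the product, a ring of five atoms with three nitrogens and two carbons.

The fork comes from the two ways of joining the ends. On the substituted carbon at terminal nitrogen path, drawn as `N#CC[N:2]=[N+:8]=[N-:6].CC(C)C[C:5]#[CH:7]>>CC(C)C[c:5]1[n:6][n:8][n:2](CC#N)[cH:7]1`, the new bonds are N2-C7 and N6-C5, and the product is `CC(C)C[c:5]1[cH:7][n:2](CC#N)[n:8][n:6]1`. In that ring C7 stands between N2 and C5. On the substituted carbon at substituted nitrogen path, drawn as `N#CC[N:2]=[N+:8]=[N-:6].CC(C)C[C:5]#[CH:7]>>CC(C)C[c:5]1[n:2](CC#N)[n:8][n:6][cH:7]1`, the new bonds are N2-C5 and N6-C7, and the product is `CC(C)C[c:5]1[cH:7][n:6][n:8][n:2]1CC#N`. In that ring N2 and C5 are bonded neighbours, each with its group. Either way two bonds form.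

From the structures alone, the forecaster reasoned that neither partner was strongly polarized and that the two paths would lie close. The forecaster thought that one orbital argument would pair N6 with C7 and that a second would pair N2 with C5. It mistakenly expected these two arguments to cancel largely for a weakly donating alkyl group, though both in fact point to the substituted carbon at substituted nitrogen path. On the forecaster's premise, contact between the two groups should then decide the matter. The forecaster expected that they would meet on adjacent ring atoms on the substituted carbon at substituted nitrogen path and that this contact would cost something. It reasoned that they would stay out of touch across the ring on the other path. The forecaster judged that the substituted carbon at terminal nitrogen path would have the lower barrier.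

Unless something else is named, barriers are counted from the separated molecules and given in electronic energy, in the gas phase, at ωB97M-V/def2-TZVP//B3LYP-D3(BJ)/def2-SVP. On the barriers, the blind forecast that the substituted carbon at terminal nitrogen path would have the lower barrier does not hold: the barrier in electronic energy above the separated molecules at ωB97M-V/def2-TZVP//B3LYP-D3(BJ)/def2-SVP in the gas phase on the substituted carbon at terminal nitrogen path, 19.3 kcal/mol, and that on the substituted carbon at substituted nitrogen path, 18.9 kcal/mol, are about the same.

Now the saddle points. By bond order is meant the Wiberg bond order in the IAO basis, by charge the IAO charge, at B3LYP-D3(BJ)/def2-SVP. For the new bonds, N2-C7 at the transition state of the substituted carbon at terminal nitrogen path, 2.21 Å, is longer than N6-C5, 2.17 Å. In terms of progress along each bond, at the transition state of the substituted carbon at terminal nitrogen path, N6-C5 and N2-C7 are about equally far along. On the other branch of the fork, N2-C5 at the transition state of the substituted carbon at substituted nitrogen path, 2.25 Å, is longer than N6-C7, 2.14 Å. Seen along the whole reaction coordinate, the transition state is early in both paths.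

How do the two barriers stand side by side? Put next to each other, the barrier in electronic energy above the separated molecules at ωB97M-V/def2-TZVP//B3LYP-D3(BJ)/def2-SVP in the gas phase of the substituted carbon at substituted nitrogen path and that of the substituted carbon at terminal nitrogen path lie 0.4 kcal/mol apart, which counts as about the same. The substituted carbon at substituted nitrogen path and the substituted carbon at terminal nitrogen path lie too close to name a winner.

Where do the two saddle points differ, then? Azide ends: the two paths are about the same in the charge on N2 and the charge on N6, all at the transition state. The alkyne carbons are the next place to look. C7 carries the hydrogen on both paths and C5 carries the isobutyl group. The first branch of the fork has a charge of -0.20 e on C7 at the transition state of the substituted carbon at terminal nitrogen path and a charge of -0.02 e on C5. The second branch has a charge of -0.24 e on C7 at the transition state of the substituted carbon at substituted nitrogen path and a charge of 0.01 e on C5.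

Now the two products. At the product end, the reaction energy in electronic energy between the separate, relaxed molecules of the two sides at ωB97M-V/def2-TZVP//B3LYP-D3(BJ)/def2-SVP in the gas phase on the substituted carbon at terminal nitrogen path, -73.6 kcal/mol, and that on the substituted carbon at substituted nitrogen path, -74.2 kcal/mol, are about the same.

One last pair of barriers to note down: the barrier in electronic energy above the separated molecules at B3LYP-D3(BJ)/def2-SVP in the gas phase on the substituted carbon at terminal nitrogen path, 13.6 kcal/mol, and that on the substituted carbon at substituted nitrogen path, 12.9 kcal/mol, are about the same.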